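`C[N:5](C)[CH2:7][NH:4][CH:3](C)C`

Study notes, one step. Start with the reactant. N5 carries two methyl groups and is joined to the methylene carbon C7. C7 is also joined to N4, which carries one hydrogen and the isopropyl carbon C3. C3 has two methyl groups and one hydrogen on it. So the four atoms to watch make a chain: N5, C7, N4, C3.

The reaction as drawn: `C[N:5](C)[CH2:7][NH:4][CH:3](C)C>>C[N:5](C)[CH:3](C)C.[NH:4]=[CH2:7]`. Reading across the arrow, C3-N5 forms, C3-N4 breaks, C7-N5 breaks and C7-N4 rises to a double bond. One reactant gives two products: `C[CH:3](C)[N:5](C)C`, with C3 now on N5, and `[CH2:7]=[NH:4]`, made of C7 and N4 with their hydrogens. At the transition state the reacting atoms C3, N4, C7 and N5 form a ring of four atoms.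

The forecaster reasoned that a thermal shift of a saturated carbon through such a ring would be orbital-mismatched and that the barrier should stand above those of ordinary ionic displacements. The forecaster thought N5 would be the nucleophilic partner and would start toward C3 as C3-N4 stretched. Partial positive charge on C3 should be cushioned by its two methyl groups. The forecaster reasoned that N5 would turn ammonium-like once committed to C3 and that the cleavage of C7-N5 would then be driven by the new double bond to N4. The forecaster expected the transfer of C3 to lead and the cleavage of C7-N5 to come behind it. It pictured one transition state with the migration largely done before the methylene left, and it concluded that the path would run in two stages. The forecaster judged that bond making and breaking at C3 would have come about equally far at the saddle point; it concluded that the transition state would be central.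

Now the path. Convention for everything below: barriers are counted from the minimum at the reactant end of the path; unless something else is named they are given in electronic energy, in the gas phase, at B3LYP-D3(BJ)/def2-SVP. By bond order is meant the Wiberg bond order in the IAO basis, by charge the IAO charge. There are three distances to keep an eye on: C3 to N5, C3 to N4 and C7 to N5. Start with where these atoms stand low on the climb. At 1% of the stretch of the path in which the bonds change the electronic energy at B3LYP-D3(BJ)/def2-SVP in the gas phase is 43.8 kcal/mol above the minimum at the reactant end of the path, with C3-N5 at 2.45 Å (bond order 0.03), C3-N4 at 1.84 Å (0.87), C7-N5 at 1.44 Å (0.99).

How high does the climb go? The saddle point stands at a barrier of 83.1 kcal/mol in electronic energy above the minimum at the reactant end of the path at B3LYP-D3(BJ)/def2-SVP in the gas phase. Beside it, the calculation has a barrier of 86.3 kcal/mol in electronic energy above the minimum at the reactant end of the path at ωB97M-V/def2-TZVP//B3LYP-D3(BJ)/def2-SVP in the gas phase. On height, the blind forecast of 47.0 kcal/mol for the barrier in electronic energy above the minimum at the reactant end of the path at B3LYP-D3(BJ)/def2-SVP in the gas phase came out 36.1 kcal/mol too low.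

Where on the path does the saddle point lie? The transition state comes at 36% of the stretch of the path in which the bonds change. The blind forecast that the transition state would be central holds: judged by how far the bond changes have come, the transition state is central.

Now the sequence: do the bonds change together or one after the other? Take the bonds in turn, each at its own midpoint. C3-N4 reaches half of its change at 28% of the stretch of the path in which the bonds change; C3-N5 reaches half of its change at 40% of that stretch; C7-N5 reaches half of its change at 65% of that stretch. One more look at the saddle point, bond against bond. At the transition state, C3-N4 is further along than C7-N5. Also, at the transition state, C7-N5 is less advanced than C3-N5. Over the whole stretch, along the path C3-N4 changes before C7-N5. The blind forecast that C3-N5 would change before C7-N5 along the path holds: along the path C7-N5 lags behind C3-N5. As for the shape of the path, the forecast that the path would run in two stages does not hold: the path has a single stage.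

Next to look at are the same three distances at the saddle point, with their bond orders. At 36% of the stretch of the path in which the bonds change the electronic energy at B3LYP-D3(BJ)/def2-SVP in the gas phase is 83.1 kcal/mol above the minimum at the reactant end of the path, with C3-N5 at 2.11 Å (bond order 0.42), C3-N4 at 2.40 Å (0.34), C7-N5 at 1.52 Å (0.86). At 36% of that stretch the path is not yet at its end: the energy there lies 64.6 kcal/mol above the minimum at the product end of the path. The calculation finds a reaction energy of 18.5 kcal/mol in electronic energy between the minima at the two ends of the path at B3LYP-D3(BJ)/def2-SVP in the gas phase.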